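`C=C/[CH:6]=[CH:9]\[CH:4]=[CH:1]/[CH2:3]c1ccoc1>>C=C[CH2:6]/[CH:9]=[CH:4]\[CH:1]=[CH:3]\c1ccoc1`

`C=C/[CH:6]=[CH:9]\[CH:4]=[CH:1]/[CH2:3]c1ncco1>>C=C[CH2:6]/[CH:9]=[CH:4]\[CH:1]=[CH:3]\c1ncco1`

As drawn, from left to right, either reaction is a [1,5]-sigmatropic hydrogen shift.

The chain is the same in the 3-furyl member and the oxazol-2-yl member: seven carbons in an open row, with three carbon-carbon double bonds alternating with single bonds. It begins with a vinyl group, runs through C6, C9, C4 and C1, and ends at C3, a methylene carbon that carries the ring. In the one step drawn, the H3-C3 bond breaks and the H3-C6 bond forms. The hydrogen H3 passes from the ring end of the chain to the carbon bearing the vinyl group. C3-C1 and C4-C9 each rise to a double bond, while C1-C4 and C9-C6 each drop to a single bond.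

The one group that is changed is the ring. The 3-furyl member has a five-membered ring with one oxygen, joined through a carbon that has another carbon between it and the oxygen. The oxazol-2-yl member has a five-membered ring with one nitrogen and one oxygen, joined through the carbon between them. In both members the ring sits directly on C3, the atom that loses its bond to H3. In each product, C6 is a methylene carbon between the vinyl group and the C4-C9 double bond, and the ring stays on C3, now part of the C3-C1 double bond.

The barriers are given at B3LYP-D3(BJ)/def2-SVP, in the gas phase, all of them; gaps of 1.0 kcal/mol or less are left uncalled; for either member a barrier is the height above the reactant at its lowest located minimum; each structure is optimised at B3LYP-D3(BJ)/def2-SVP, and the harmonic frequencies are computed on it at the same level; a free energy here means 298.15 K and an ideal gas at 1 atm for every molecule.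

The 3-furyl member's barrier stands at 36.4 kcal/mol and the oxazol-2-yl member's at 35.3 kcal/mol in electronic energy; the gap is 1.1 kcal/mol, and the lower barrier is the oxazol-2-yl member's.

For the 3-furyl member the barrier in free energy is 35.0 kcal/mol, for the oxazol-2-yl member it is 33.4 kcal/mol: the oxazol-2-yl member has the lower barrier, by 1.6 kcal/mol.

Going from electronic energy to free energy, the barrier of the 3-furyl member moves by -1.4 kcal/mol, that of the oxazol-2-yl member by -1.9 kcal/mol; the oxazol-2-yl member's barrier less the 3-furyl member's makes a gap of -1.1 kcal/mol before the change and of -1.6 kcal/mol after, a move of 0.5 kcal/mol.

For the 243 pairs counted in this class, which 139 reactions make up, the same change of the kind of energy moves a barrier by 1.7 kcal/mol in the median and a pair's gap by 0.3 kcal/mol, sizes without sign; eight of ten gaps move by 0.7 kcal/mol or less; taken over the 113 pairs whose gap is called in electronic energy: the same order in free energy in 102, the other order in none, too close to call in 11; this pair is among those counted.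

As for a further pair of this class, what the gap is in electronic energy serves as the estimate in free energy, and eight of ten stay within 0.7 kcal/mol of that; the barriers themselves move at least twice as far: 1.7 kcal/mol in the median against 0.3 kcal/mol; none of these numbers says how accurate the harmonic treatment is.

This pair's gap moves by 0.5 kcal/mol, within the allowance of 0.7 kcal/mol; the pair's order holds: the oxazol-2-yl member has the lower barrier in electronic energy and in free energy.

How often such an estimate holds was counted on some computed cases of the class; for further cases it may hold less often.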